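`N#CC[N:2]=[N+:4]=[N-:6].c1cc([C:3]#[CH:7])ccn1>>N#CC[n:2]1[n:4][n:6][c:3](-c2ccncc2)[cH:7]1`

`FC(F)(F)c1ccc([N:2]=[N+:4]=[N-:6])cc1.c1cc([C:3]#[CH:7])ccn1>>FC(F)(F)c1ccc(-[n:2]2[n:4][n:6][c:3](-c3ccncc3)[cH:7]2)cc1`

The two reactions drawn here belong to one class: read from left to right, each is a 1,3-dipolar cycloaddition of an azide to an alkyne.

The cyanomethyl member and the 4-(trifluoromethyl)phenyl member use the same alkyne, a pyridine ring that carries the triple bond on the carbon opposite its ring nitrogen. C3 is the alkyne carbon attached to that ring, and C7 is the terminal alkyne carbon, which bears one hydrogen. Each reaction also uses an organic azide, a chain of three nitrogen atoms: N2 carries the substituent, N4 is the central atom with the formal positive charge, and N6 is the terminal atom with the formal negative charge. In each reaction two bonds form, N2-C7 and N6-C3, and no bond breaks. These new bonds close a five-membered ring of N2, N4, N6, C3 and C7. C7-C3, a triple bond in the alkyne, and N4-N6, a double bond in the azide, both stand in that ring in the product. The one change is the group on N2. In the cyanomethyl member it is a methylene carbon bearing a cyano group. In the 4-(trifluoromethyl)phenyl member it is a benzene ring bonded to N2 through one carbon, with the trifluoromethyl group on the ring carbon opposite. In each member the group sits directly on N2, an atom that takes on the new bond N2-C7. Each product is the five-membered ring with the varied group on N2, the pyridine ring on C3 and a hydrogen on C7.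

The geometries come from B3LYP-D3(BJ)/def2-SVP for both levels; both members' barriers are counted from the separated molecules; the kind of energy and the medium stay the same throughout: electronic energy, in the gas phase; which barrier is the lower is said only for gaps over 1.0 kcal/mol. At B3LYP-D3(BJ)/def2-SVP the barrier is 14.1 kcal/mol for the cyanomethyl member and 15.1 kcal/mol for the 4-(trifluoromethyl)phenyl member, a gap of 1.0 kcal/mol: too close to call. At ωB97M-V/def2-TZVP the calculation gives 19.5 kcal/mol for the cyanomethyl member and 20.6 kcal/mol for the 4-(trifluoromethyl)phenyl member: the two lie 1.1 kcal/mol apart, and the cyanomethyl member has the lower barrier. The cyanomethyl member's barrier moves by +5.4 kcal/mol from B3LYP-D3(BJ)/def2-SVP to ωB97M-V/def2-TZVP, the 4-(trifluoromethyl)phenyl member's by +5.5 kcal/mol; the gap, the 4-(trifluoromethyl)phenyl member's barrier less the cyanomethyl member's, goes from +1.0 kcal/mol to +1.1 kcal/mol: a move of 0.1 kcal/mol. For the 510 pairs counted in this class, which 385 reactions make up, the same change of level moves a barrier by 6.0 kcal/mol in the median and a pair's gap by 0.3 kcal/mol, sizes without sign; eight of ten gaps move by 0.7 kcal/mol or less; of the 267 pairs whose gap is called at B3LYP-D3(BJ)/def2-SVP, the order at ωB97M-V/def2-TZVP is the same in 231, the reverse in 1 and too close to call in 35; the count takes in this pair too. Where a further pair of the class comes in, the gap at ωB97M-V/def2-TZVP is estimated as the gap at B3LYP-D3(BJ)/def2-SVP, plus or minus 0.7 kcal/mol in eight cases of ten; the barriers themselves move at least twice as far: 6.0 kcal/mol in the median against 0.3 kcal/mol; none of these numbers says how accurate either level is. This pair's gap moves by 0.1 kcal/mol, within the allowance of 0.7 kcal/mol; at B3LYP-D3(BJ)/def2-SVP the two are too close to call; at ωB97M-V/def2-TZVP the cyanomethyl member has the lower barrier.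

How often such an estimate holds was counted on some computed cases of the class; for further cases it may hold less often.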